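`CC(C)/[CH:3]=[S+:2]/[O-:5].c1cc([CH:1]=[CH2:8])co1`

Five atoms make the ring I have to watch: C3, S2, O5, C1 and C8. I write the step down, and I reason from the drawing: `CC(C)/[CH:3]=[S+:2]/[O-:5].c1cc([CH:1]=[CH2:8])co1>>CC(C)[C@H:3]1[S:2][O:5][C@H:1](c2ccoc2)[CH2:8]1`. The step drawn here, read from left to right, is a 1,3-dipolar cycloaddition of a sulfine (a thiocarbonyl oxide) to an alkene.

I take the sulfine `CC(C)/[CH:3]=[S+:2]/[O-:5]` now. C3 bears the isopropyl group and one hydrogen, and it is double-bonded to S2. S2 bears O5. S2 has a formal positive charge, O5 a formal negative charge. Then the alkene `[CH2:8]=[CH:1]c1ccoc1`. C1 bears the furan ring and one hydrogen, and it is double-bonded to C8. C8 is the methylene end.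

Now the product `CC(C)[C@@H:3]1[CH2:8][C@@H:1](c2ccoc2)[O:5][S:2]1`. I walk round its ring: C3 to S2, S2 to O5, O5 to C1, C1 to C8, C8 back to C3. Both formal charges are gone. C3 still bears the isopropyl group, and C1 still bears the furan ring.

I read off the changes. Two bonds form: C3-C8 is a new bond, and O5-C1 is a new bond. C3-S2 drops to a single bond. C8-C1 drops to a single bond. That is my list.

Two things stay open: where the transition state lies, and how the two new bonds share the change. I settle my terms, then I go along the path. The level is B3LYP-D3(BJ)/def2-SVP in the gas phase and the energies are given in electronic energy, unless something else is named; a barrier is counted from the complex of the two partners. By bond order is meant the Wiberg bond order in the IAO basis, by charge the IAO charge.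

My eye goes to C3-C8 and O5-C1. At 25% of the stretch of the path in which the bonds change the electronic energy at B3LYP-D3(BJ)/def2-SVP in the gas phase is 14.0 kcal/mol above the complex of the two partners, with C3-C8 at 2.32 Å (bond order 0.23), O5-C1 at 2.54 Å (0.12).

Where does the transition state lie? The transition state comes at 39% of the stretch of the path in which the bonds change. That transition state is exo. How high does it stand? The climb comes out as a 15.9 kcal/mol barrier in electronic energy above the complex of the two partners at B3LYP-D3(BJ)/def2-SVP in the gas phase. Beside it stands a 24.2 kcal/mol barrier in electronic energy above the complex of the two partners at ωB97M-V/def2-TZVP//B3LYP-D3(BJ)/def2-SVP in the gas phase.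

How far along are the bonds there? Judged by how far the bond changes have come at the transition state, 35% on average (under 40% early, over 60% late), the transition state is early; the per cent of the stretch says where it lies on the way, which is another measure.

Do the two new bonds change together or one after the other? Along the path C3-C8 changes before O5-C1. I mark the place for each: C3-C8 is half changed at 41% of the stretch of the path in which the bonds change, and O5-C1 is half changed at 64% of that stretch. The path has a single stage.

I read C3-C8 and O5-C1 once again. At 100% of the stretch of the path in which the bonds change the electronic energy at B3LYP-D3(BJ)/def2-SVP in the gas phase is 22.9 kcal/mol below the complex of the two partners, with C3-C8 at 1.54 Å (bond order 0.99), O5-C1 at 1.57 Å (0.87). At 100% of that stretch the path is not yet at its end: the energy there lies 10.0 kcal/mol above the minimum at the product end of the path. I end with a reaction energy of -32.9 kcal/mol in electronic energy between the minima at the two ends of the path at B3LYP-D3(BJ)/def2-SVP in the gas phase. A basis as small as def2-SVP describes oxidised sulfur poorly. On the same geometries the more reliable ωB97M-V/def2-TZVP gives this step a reaction energy of -27.7 kcal/mol.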